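Which bonds change in the step `O=C[CH2:9][CH2:8][CH2:1][OH:5]>>O=C[CH:9]=[CH2:8].[H][H].[O:5]=[CH2:1]`, and where does its barrier stand among the steps of its class? The reacting atoms lie along one chain: the formyl group sits on C9, which also carries H9 and one further hydrogen; C9 is joined to the methylene carbon C8, C8 to the methylene carbon C1, and C1 to the hydroxyl oxygen O5, which carries H5. The steps classed with this one are steps that start from one molecule, taken from two public data sets and computed anew; they share one pattern of bonds with it: a hydrogen-hydrogen bond forms, a carbon-carbon bond breaks, a carbon-hydrogen bond breaks, a hydrogen-oxygen bond breaks, a carbon-carbon single bond becomes a double bond and a carbon-oxygen single bond becomes a double bond. Of a structure only the changing bonds, and which of them have an atom in common, decide on membership; 8 non-hydrogen atoms is the largest member's size. The reactant is a single neutral molecule, an open chain of four carbons with an aldehyde at one end and an alcohol at the other. It gives three products: propenal, dihydrogen and formaldehyde. Three bonds break: C9-H9, C1-C8 and O5-H5. One bond forms, H5-H9, between the hydrogen from carbon and the hydrogen from oxygen. C8-C9 rises to a double bond, and O5-C1 rises to a double bond. At the saddle point the reacting atoms form a ring of six atoms. In propenal C9 now bears the formyl group and one hydrogen, and C8 bears two hydrogens; in formaldehyde C1 bears two hydrogens and O5 bears none. On geometries from B3LYP-D3(BJ)/def2-SVP throughout: electronic energies in the gas phase, with barriers from the minimum at the reactant end of the path. From M06-2X/def2-TZVP to ωB97M-V/def2-TZVP this step's barrier goes from 91.8 kcal/mol to 92.1 kcal/mol: by +0.3 kcal/mol. Of its class 42 steps are computed alike: for them that move has a median of +0.2 kcal/mol, and eight of ten lie between -1.0 kcal/mol and +0.6 kcal/mol: this step lies inside that span. In the median the class hardly moves, by +0.2 kcal/mol: what matters is the allowance; for a next step of this class computed alike, add the class's median to its barrier at M06-2X/def2-TZVP and allow 1.2 kcal/mol either way for the barrier at ωB97M-V/def2-TZVP: eight of ten or more of the counted steps lay inside. Taken as it is, this step's barrier at M06-2X/def2-TZVP misses the one at ωB97M-V/def2-TZVP by 0.3 kcal/mol; with the median added the sum reads 92.0 kcal/mol and misses by 0.1 kcal/mol: within the allowance. This step belongs to the 42 steps counted.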